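Here is the step on the board today: `[C@@H]1(O)[C@H](OC[C@]1(CNC(c1ccccc1)=O)[OH:1])CNC(=O)c1c(cncc1)Cl.C[C:8]([n+:9]1ccc(cc1)N(C)C)=O.C(C)(C)C([O-:6])=O>>N(C(c1ccncc1Cl)=O)C[C@H]1OC[C@@]([C@@H]1O)([O:1][C:8](C)=O)CNC(=O)c1ccccc1.C(=O)(C(C)C)[OH:6].c1c[n:9]ccc1N(C)C`. The forecaster pictured O1 attacking the acetyl carbon C8 of the pyridinium and O6 of the isobutyrate removing H1 as a base. The forecaster was shown the drawings, the bonds that change, the method and the questions, but no number.

How far should the proton move? The forecaster reasoned that in the gas phase the carboxylate would remain a strong base. The proton should therefore have moved well at the saddle point. The forecaster argued that deprotonation would make O1 nucleophilic, so O1-H1 should be clearly stretched. It expected the proton to be almost shared but somewhat nearer to O1 than a transferred proton would be.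

And what about C8-N9? The forecaster thought this bond rather long and weak in the cation. It expected a transition state resembling the tetrahedral adduct. The forecaster reasoned that C8-N9 should be stretched there but unbroken, and that the leaving group should depart behind the main motion.

How high should the barrier be? The forecaster argued that the very electrophilic acetyl carbon and the neutralising of charge would pull the barrier down. The forecaster expected a cost on the other side from the tertiary oxygen O1 and from the contact that the ion pair should give up as the carboxylate shifts toward the proton. It thought that the neighbouring secondary hydroxyl and amide groups might hold the reactants more tightly, and that this would raise the barrier.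

Now you can turn to the calculation. The drawing shows an acyl transfer from an acyl pyridinium ion to an alcohol, with a carboxylate taking the proton. Energies and geometries are those of OrbMol v2, a neural network potential. The potential approximates ωB97M-V/def2-TZVPD. A small network taught on like steps at the potential's target DFT level adjusted the electronic energies and left the geometries unchanged. Values are gas-phase electronic energy, counted from the starting minimum; at the start of the path the molecules form one complex.

So how high is the climb? It comes out as a 12.0 kcal/mol barrier, and the blind forecast of 12.0 kcal/mol for the barrier was right to the printed digit. And the balance of the whole step? The calculation sets down a -9.4 kcal/mol reaction energy from the first minimum to the last, the products lying together as one complex. The barrier counts from a single conformer and arrangement of the partners, and a lower one is not ruled out.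

Next, look at the new bond between the acetyl carbon and the hydroxyl oxygen. The optimised structures give an O1-C8 separation of 1.87 Å in the transition state, beside an O1-C8 length of 1.36 Å at the product end of the path.

What about the proton? You can read O1-H1 measuring 1.00 Å at the path's reactant end, beside an O1-H1 separation of 1.35 Å in the transition structure. The forecast of 1.25 Å for O1-H1 ended up 0.10 Å too short. On the carboxylate side of that proton, the computed geometries have H1-O6 of length 1.11 Å in the transition state, beside H1-O6 measuring 0.98 Å at the path's end.

How far have these bonds changed? GFN2-xTB supplied the Wiberg bond orders. The saddle point carries O1-C8 with a bond order of 0.40 at the saddle point, H1-O6 with a bond order of 0.58 and O1-H1 with a bond order of 0.25.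

That leaves the bond to the pyridine nitrogen. Here you find C8-N9 with a bond order of 0.83. Set the two geometries side by side and you have C8-N9 measuring 1.47 Å in the path's first minimum, beside C8-N9 of length 1.52 Å at the saddle. The guess of 1.80 Å for C8-N9 was 0.28 Å too long. Zero-point energy is not part of the electronic energies, while a hydrogen moves in this step. The drawing leaves out a hydrogen bond from a hydrogen on nitrogen of the substrate that stays on its atom to O6, present at the start and at the transition state. A hydrogen bond that is not drawn joins a hydroxyl hydrogen that stays on its atom to a carbonyl oxygen (one bond from C8) at the saddle point and at the end. A hydrogen bond that is not drawn joins a hydroxyl hydrogen of the substrate that stays on its atom to O1 at the start. At the end of this path the pyridine has left the carbon; a shallow tetrahedral adduct on the way is not ruled out at the reference level.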